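In `CC(=O)OC[CH2:9][C:3](=O)[CH:6]=[N+:2]=[N-:4]>>CC(=O)OC[CH2:9][CH:6]=[C:3]=O.[N:2]#[N:4]`, C3 is a ketone carbon with C9 on one side and C6 on the other. C6 carries one hydrogen and the diazo group, with N2 bonded to C6 and N4 at the end, and the formal charges are drawn as plus on N2 and minus on N4. C9 is a methylene, and the next carbon along the chain is a second methylene carrying the oxygen of an acetate ester. The step drawn here, read from left to right, is a Wolff rearrangement. C6-N2 breaks, and the two nitrogens leave as `[N:2]#[N:4]`, with N2-N4 rising to a triple bond. C9-C3 breaks and C9-C6 forms, which moves the methylene C9 from C3 onto its neighbour C6. C3-C6 rises to a double bond, and the new molecule `CC(=O)OC[CH2:9][CH:6]=[C:3]=O` is a ketene, in which C3 has one double bond to C6 and one to oxygen, while C6 bears C9 and one hydrogen.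

Geometries from B3LYP-D3(BJ)/def2-SVP; on them electronic energies in the gas phase, barriers from the reactant at its lowest located minimum. -5.7 kcal/mol: by so much this step's barrier moves from B3LYP-D3(BJ)/def2-SVP, 44.8 kcal/mol, to B3LYP-D3(BJ)/def2-TZVP, 39.1 kcal/mol. Of its class 107 steps are computed alike: for them that move has a median of -5.7 kcal/mol, and eight of ten lie between -6.2 kcal/mol and -4.9 kcal/mol: this step lies inside that span. For a next step of this class computed alike, add the class's median to its barrier at B3LYP-D3(BJ)/def2-SVP and allow 0.8 kcal/mol either way for the barrier at B3LYP-D3(BJ)/def2-TZVP: in the class itself that held for eight of ten or more of the steps. If nothing is added, this step's barrier at B3LYP-D3(BJ)/def2-SVP is 5.7 kcal/mol off the one at B3LYP-D3(BJ)/def2-TZVP; once the median is added the distance is 0.0 kcal/mol (the sum: 39.1 kcal/mol): within the allowance. This step is one of the 107 steps counted.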